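In `c1ccccc1Cn1ccc2c1[n:8]cnc2OC1CCNCC1.c1cc([CH2:9][Br:3])ccc1F>>[CH2:9](c1ccc(cc1)F)[n+:8]1c2c(c(nc1)OC1CCNCC1)ccn2Cc1ccccc1.[Br-:3]`, the labelled atoms sit on two separate molecules. C9 of the fluorobenzyl bromide is a methylene carbon that carries Br3 and a benzene ring, with fluorine on the ring carbon opposite the point of attachment. N8 of the substrate is a ring nitrogen with no substituent, in the six-membered ring of a fused bicycle. Its neighbours are a ring carbon bearing hydrogen and a fusion carbon bonded to the benzyl-bearing nitrogen of the five-membered ring. Across the six-membered ring from N8, a carbon carries the ether oxygen of the saturated nitrogen ring. As drawn, the step is a displacement of halide from an alkyl halide by the ring nitrogen of a pyridine-type ring. Between the two sides, N8-C9 forms and C9-Br3 breaks; the product bears a formal positive charge on N8, beside a bromide anion. How high does the saddle point between these two sides stand? Does that height depend on the kind of energy, and on the zero of the count?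

In what follows, the scale is gas-phase electronic energy, from the isolated molecules, if nothing else is said. The neural network potential OrbMol v2 provided both geometries and energies. Bare electronic energy comes first: the step has a barrier of 27.2 kcal/mol above the separate molecules, in electronic energy. The next kind of energy on hand is free energy. The treatment of low modes after Grimme gives each vibration an entropy between that of a harmonic oscillator and that of a free rotor, closer to the rotor the softer the vibration, while zero-point energy and enthalpy stay harmonic. The same saddle point then carries a barrier of 43.0 kcal/mol above the separate molecules, in free energy (Grimme's treatment of low modes, 298 K, 1 atm). Put as a shift, the barrier measured from the separate molecules goes up by 15.8 kcal/mol once free energy takes the place of electronic energy. A single initial conformer lies behind the barrier.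

The zero of the count is the remaining question. With the other zero, the saddle point stands at a barrier of 36.0 kcal/mol above the complex of both partners, in electronic energy. The electronic barrier is 8.8 kcal/mol higher from the complex of both partners than from the separated molecules. The corresponding number for the other kind of energy is a barrier of 37.2 kcal/mol above the complex of both partners, in free energy. The potential was trained to match ωB97M-V in def2-TZVPD.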